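`C[O:6][C:5](C)(C)[C@H:9](O)[C:3]#N`

A methoxy group and two methyl groups sit on C5, and a hydroxyl group, a hydrogen and a cyano group sit on its neighbour C9: `C[O:6][C:5](C)(C)[C@H:9](O)[C:3]#N>>C[O:6][C@H:9](O)[C:5](C)(C)[C:3]#N`. What changes in this step is this: a carbon-carbon bond forms, a carbon-oxygen bond forms, a carbon-carbon bond breaks and a carbon-oxygen bond breaks; the class of this step holds steps that start from one molecule, taken from two public data sets and computed anew, that share one pattern of such changes with it. The sorting looks at the changing bonds and at which of them share an atom, at nothing beyond in the molecule; the members hold up to 10 non-hydrogen atoms.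

What is the reactant, `C[O:6][C:5](C)(C)[C@H:9](O)[C:3]#N`, as drawn? It is an open chain with no ring. C5 bears no hydrogen. O6 links C5 to the methyl of the methoxy group. C3 is the carbon of the cyano group, joined to C9 by a single bond and to its nitrogen by a triple bond.

Which bonds are lost? C9-C3 breaks, and the cyano group leaves C9. C5-O6 breaks, and the methoxy group leaves C5.

Which bonds are new? C5-C3 forms, with C3 and C5 both bonded to C9 in the reactant. C9-O6 forms, with O6 and C9 both bonded to C5 in the reactant.

What do the reacting atoms form at the saddle point? C3, C5, C9 and O6 make a ring of four atoms there.

What does the product, `C[O:6][C@H:9](O)[C:5](C)(C)[C:3]#N`, bear? C5 now carries the cyano group beside its two methyl groups, and C9 carries the methoxy group beside its hydroxyl group and hydrogen.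

Electronic energies in the gas phase, barriers from the minimum at the reactant end of the path; both levels on geometries from B3LYP-D3(BJ)/def2-SVP. The barrier of this step: 80.6 kcal/mol at B3LYP-D3(BJ)/def2-SVP; 81.7 kcal/mol at ωB97M-V/def2-TZVP; the move, +1.1 kcal/mol. That move has a median of +4.9 kcal/mol in its class (95 steps computed alike) and runs from +1.5 kcal/mol to +8.1 kcal/mol in eight of ten: this step lies under the lower end of that span. For a next step of this class computed alike, add the class's median to its barrier at B3LYP-D3(BJ)/def2-SVP and allow 3.4 kcal/mol either way for the barrier at ωB97M-V/def2-TZVP: of the steps counted, eight of ten or more bear that out. This step's own two misses: 1.1 kcal/mol with nothing added, 3.8 kcal/mol with the median added (85.5 kcal/mol against 81.7 kcal/mol); the second is outside the allowance; here the barrier at B3LYP-D3(BJ)/def2-SVP taken as it is lies nearer than the sum. This step is itself among the 95 steps counted.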